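Note to self on this rearrangement, starting at the reactant end of the path, with every bond still as drawn. The step: `C/[CH:2]=[CH:3]\[CH2:1][O:8]/[CH:4]=[CH:6]/c1ccc([N+](=O)[O-])cc1>>C[C@H:2]([CH:3]=[CH2:1])[C@@H:6](c1ccc([N+](=O)[O-])cc1)[CH:4]=[O:8]`. The step drawn here, read from left to right, is a Claisen-type [3,3]-sigmatropic rearrangement of an allyl vinyl or allyl aryl ether, sulfide or amine.

Reading the left side atom by atom: O8 holds two carbons. One is C1, a methylene carbon joined to C3, and C3 is double-bonded to C2, which carries the methyl group. The other is C4, double-bonded to C6, and C6 carries the nitrophenyl ring. On the right side, C4 is an aldehyde carbon with O8 as its oxygen, C1 and C3 share a terminal double bond, and C6 and C2 are neighbours, each a stereocentre as drawn.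

Two bonds change outright: C6-C2 forms and O8-C1 breaks. The drawing changes around them too: C4-O8 rises to a double bond, C1-C3 rises to a double bond, C6-C4 drops to a single bond and C3-C2 drops to a single bond. The reacting atoms C1, C3, C2, C6, C4 and O8 form a ring of six atoms at the transition state, a chair in the calculation.

Conventions, for later me. Here the level is B3LYP-D3(BJ)/def2-SVP in the gas phase, energies are told in electronic energy and a barrier is measured from the minimum at the reactant end of the path, save where something else is named. Bond orders are Wiberg bond orders in the IAO basis.

The two bonds to follow are C6-C2, the new one, and O8-C1, the one that goes. 1% of the way along the stretch of the path in which the bonds change, the electronic energy at B3LYP-D3(BJ)/def2-SVP in the gas phase lies 11.9 kcal/mol above the minimum at the reactant end of the path; C6-C2 measures 2.77 Å (bond order 0.03), O8-C1 measures 1.50 Å (0.85).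

Then the saddle point. Where along the stretch does the transition state lie? The transition state is reached at 40% of the stretch of the path in which the bonds change. And how far have C6-C2 and O8-C1 come there, taken as a pair? The two forming and breaking bonds have made 44% of their change in bond order at the transition state, on average: by that measure (under 40% early, over 60% late) it is central; where it lies on the way, in per cent of the stretch, is another measure.

How high does the path climb to reach it? The climb comes out as a 24.9 kcal/mol barrier at B3LYP-D3(BJ)/def2-SVP in the gas phase, in electronic energy, above the minimum at the reactant end of the path. Beside it stands a 30.7 kcal/mol barrier at ωB97M-V/def2-TZVP//B3LYP-D3(BJ)/def2-SVP in the gas phase, in electronic energy, above the minimum at the reactant end of the path.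

Do C6-C2 and O8-C1 change together, or one after the other? Along the path C6-C2 lags behind O8-C1. O8-C1 has made half of its change by 31% of the stretch of the path in which the bonds change; C6-C2 has made half of its change by 62% of that stretch. Along the path the bonds change in one stage.

Then look again at O8-C1 and C6-C2. 75% of the way along the stretch of the path in which the bonds change, the electronic energy at B3LYP-D3(BJ)/def2-SVP in the gas phase lies 16.1 kcal/mol above the minimum at the reactant end of the path; C6-C2 measures 2.05 Å (bond order 0.61), O8-C1 measures 2.40 Å (0.08). At 75% of that stretch the path is not yet at its end: the energy there lies 22.9 kcal/mol above the minimum at the product end of the path. The step comes out with a -6.8 kcal/mol reaction energy at B3LYP-D3(BJ)/def2-SVP in the gas phase, in electronic energy, between the minima at the two ends of the path.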